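`CC(C)O[C:2](=[CH2:7])[CH2:4][S@@:1](C)=[O:8]`

An isopropoxy group sits on C2 and a methyl group sits on S1 in the reaction as drawn: `CC(C)O[C:2](=[CH2:7])[CH2:4][S@@:1](C)=[O:8]>>CC(C)O[C:2]([CH2:7][O:8][S:1]C)=[CH2:4]`. The step drawn here, read from left to right, is a [2,3]-sigmatropic rearrangement of an allylic sulfoxide or selenoxide (the Mislow-Evans type). In the reactant `[CH2:7]=[C:2]([CH2:4][S@@:1](C)=[O:8])OC(C)C`, C2 has three neighbours: the oxygen of the isopropoxy group, the terminal methylene carbon C7, joined to it by a double bond, and the methylene carbon C4, joined to it by a single bond. The isopropoxy oxygen on the doubly bonded C2 makes this part of the molecule an enol ether. C4 links that unit to the sulfinyl sulfur S1. Three atoms are drawn on S1: C4, the carbon of the methyl group and O8, which is joined to it by a double bond. S1 is drawn as a stereocentre with a defined configuration, and no formal charge appears on any atom. O8 is terminal and bonded to S1 alone. The reacting atoms thus make up an open chain, C7, C2, C4, S1, O8, with C7 and O8 at its two ends. In the step, C7-O8 forms and C4-S1 breaks. C2-C4 rises to a double bond, C7-C2 drops to a single bond, and S1-O8 drops to a single bond. At the saddle point the reacting atoms form a ring of five atoms. New in the product `[CH2:4]=[C:2]([CH2:7][O:8][S:1]C)OC(C)C` are the carbon-oxygen single bond that ties C7 to O8 and the terminal methylene C4, now doubly bonded to C2, which keeps the isopropoxy group. S1 now bears O8 and the methyl group, and no configuration is drawn there. B3LYP-D3(BJ)/def2-SVP, gas phase, for energies, geometries and harmonic frequencies alike; in this class one molecule passes through the saddle point, and both barriers count from the reactant at its lowest located minimum. Added here is the change in zero-point energy, the energy that a molecule's vibrations keep even at absolute zero. This reaction's barrier: 17.4 kcal/mol in electronic energy, 16.4 kcal/mol with zero-point energy; the correction is -1.0 kcal/mol. In the 114 reactions counted for this class the median correction is -0.7 kcal/mol, four in five from -1.0 kcal/mol to -0.5 kcal/mol. What to try on a further reaction of the class: take off 0.7 kcal/mol, allow a margin of 0.3 kcal/mol; at least four cases in five stayed inside that. For this reaction the median correction gives 16.7 kcal/mol, the computed barrier 16.4 kcal/mol: a gap of 0.3 kcal/mol, inside the margin.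

How often such an estimate holds was counted on some computed cases of the class; for further cases it may hold less often.

This step's electronic barrier is better taken from ωB97M-V/def2-TZVP, which on the same geometries gives 33.0 kcal/mol.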